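`C[C@@H:8](O)[C:7](N)=[O:2]`

Three atoms make up the ring at the saddle point of this step: C8, C7 and O2. The step as drawn is `C[C@@H:8](O)[C:7](N)=[O:2]>>C[C@@H:8](O)[O+:2]=[C-:7]N`. On the left, C8 carries a methyl group, a hydroxyl group and a hydrogen and is bonded to C7, and C7 carries an amino group and a double bond to O2. On the right, O2 stands between C8 and C7 with a formal positive charge, joined by a double bond to C7, and C7 carries the amino group and a formal negative charge. Set side by side, the two drawings say what has to happen: C8-O2 forms and C8-C7 breaks.

A barrier for this step is always a barrier at some level, and the first thing to ask is which one. The saddle point and the minima on both sides were optimised at B3LYP-D3(BJ)/def2-SVP. The energies at B3LYP/def2-SVP and M06-2X/def2-TZVP are single points on those geometries. How high is the barrier at the level of the geometries? What do the other two levels give on the same structures? And how large is each shift?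

What follows is electronic energy at B3LYP-D3(BJ)/def2-SVP in the gas phase wherever nothing else is named, with each barrier counted from the minimum at the reactant end of the path. Taking C8 across from C7 to O2 costs a barrier of 94.8 kcal/mol in electronic energy above the minimum at the reactant end of the path at B3LYP-D3(BJ)/def2-SVP in the gas phase. What remains once the dispersion term is left out of the energy? The same structures carry a barrier of 94.3 kcal/mol in electronic energy above the minimum at the reactant end of the path at B3LYP/def2-SVP//B3LYP-D3(BJ)/def2-SVP in the gas phase. Now for M06-2X/def2-TZVP: what stands there? The calculation brings a barrier of 95.2 kcal/mol in electronic energy above the minimum at the reactant end of the path at M06-2X/def2-TZVP//B3LYP-D3(BJ)/def2-SVP in the gas phase.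

A barrier leaves open how the two ends of the path stand to each other. What separates the two minima? The step carries a 43.2 kcal/mol reaction energy in electronic energy between the minima at the two ends of the path at B3LYP-D3(BJ)/def2-SVP in the gas phase. Next comes a 42.3 kcal/mol reaction energy in electronic energy between the minima at the two ends of the path at B3LYP/def2-SVP//B3LYP-D3(BJ)/def2-SVP in the gas phase. The third figure is a 41.8 kcal/mol reaction energy in electronic energy between the minima at the two ends of the path at M06-2X/def2-TZVP//B3LYP-D3(BJ)/def2-SVP in the gas phase.

One question remains for each level, and the dispersion term comes up for its own answer. What does that term do to this barrier? At B3LYP-D3(BJ)/def2-SVP, in electronic energy, the D3(BJ) dispersion term moves the barrier, counted from the minimum at the reactant end of the path, by 0.5 kcal/mol, which counts as about the same. And what does the change of level do on these geometries? Set against B3LYP-D3(BJ)/def2-SVP, M06-2X/def2-TZVP//B3LYP-D3(BJ)/def2-SVP moves the barrier, counted from the minimum at the reactant end of the path, by 0.4 kcal/mol, which counts as about the same, both in electronic energy in the gas phase.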